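`[CoH:4]<-1(<-[P:3](C)(C)C)(<-[CH:1](COC[C@@H]2CN3C(CC[C@@]3(O2)c2ccc(cc2)Cl)=O)=[CH2:5]1)(<-[C-:2]#[O+])<-[C-]#[O+]`

Our organic partner is an allyl ether whose far end carries a lactam ring fused to an oxazolidine ring, with a chlorophenyl group on the shared carbon, and its end alkene C1-C5 sits side-on on Co4. We put the step on the board: `[CoH:4]<-1(<-[P:3](C)(C)C)(<-[CH:1](COC[C@@H]2CN3C(CC[C@@]3(O2)c2ccc(cc2)Cl)=O)=[CH2:5]1)(<-[C-:2]#[O+])<-[C-]#[O+]>>[Co:4](<-[P:3](C)(C)C)([C@H:1]([CH3:5])COC[C@@H]1CN2C(=O)CC[C@@]2(O1)c1ccc(Cl)cc1)(<-[C-:2]#[O+])<-[C-]#[O+]`

An arrow in the drawing marks a ligand atom that lends electrons to the metal, and neighbouring carbons with arrows are held side-on as one unit. At the start Co4 bears trimethylphosphine and two carbon monoxide ligands. Co4 also carries H4, the hydrogen we follow on its way to C5. What happens here is a hydride shift from cobalt to the end carbon of a bound alkene. In the end structure C1 stays on Co4 as an alkyl carbon, and C5 has become a methyl group. Energies and structures were computed with the neural network potential OrbMol v2; OrbMol v2 approximates ωB97M-V/def2-TZVPD, and a small network taught at that level on like steps corrected both geometries and energies. C5-H4 forms while Co4-H4 and Co4-C5 turn into an agostic contact.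

The drawing leaves several things open. How does the alkene sit against the hydride? The alkene starts lined up with the bond from Co4 to H4. Which ligand stands across from H4 on Co4? On Co4, P3 starts opposite H4, and at the end it still stands opposite H4. What becomes of H4 and C5 once the drawing has cut them from the metal? Though it is not drawn, at the end H4 and C5 are still held by Co4, an agostic contact. Which spin state does the complex carry? The complex was treated as a singlet throughout. How many arrangements of the ligands do we have in hand? One arrangement of the ligands was computed.

Now we walk through the shape at the three points, starting with the moving hydrogen. C5-H4 runs from 1.68 Å at the saddle point to 1.22 Å after the step. Co4-H4 is 1.47 Å before the step, 1.48 Å at the saddle point and 1.63 Å after the step. Co4-C5 is 2.15 Å before the step, 2.11 Å in the transition structure and 2.13 Å after the step. The old alkene carbons come next. C1-C5 is 1.40 Å in the transition structure, against 1.37 Å before the step and 1.47 Å after the step. Co4-C1 goes from 2.08 Å at the transition state to 1.98 Å after the step. We add one angle around the travelling hydrogen. The angle Co4-H4-C5 is 83° at the saddle. Then we turn to the other ligands, with P3 first and carbonyl carbon C2 after it. Co4-P3 passes from 2.19 Å before the step to 2.17 Å at the saddle and to 2.13 Å after the step. At the saddle point Co4-C2 reads 1.78 Å; it is 1.76 Å before the step and 1.81 Å after the step.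

We finish with the energies. Barriers count from the starting form, in gas-phase electronic energy. The hydride shift crosses a 1.3 kcal/mol barrier. The barrier rests on one initial conformer. The end lies 2.6 kcal/mol below the start. The alkyl complex faces a barrier of 3.9 kcal/mol for the way back. In one direction, forward or back, the barrier is near the method's error. Electronic energies include no zero-point energy, while a hydrogen moves in this step. No other reactive group of the molecule was tried. The other steps of the cycle were not calculated. The calculation did not choose which carbon ends on cobalt; the drawing set it.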